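Student: When `COC(=O)C(C#N)=[N+]=[N-]` meets `C=C[N+](=O)[O-]`, where along the way does the ring close, and how high is the climb?

Tutor: Let us begin at the reactant end, with the two molecules still intact. With labels they are `COC(=O)[C:9](C#N)=[N+:4]=[N-:6]` and `O=[N+]([O-])[CH:1]=[CH2:7]`. In the diazo compound, C9 carries the ester group and the cyano group, and it is joined to N4, which in turn is joined to the terminal nitrogen N6. As drawn, N4 bears a positive formal charge and N6 a negative one. In the alkene, C1 carries the nitro group and C7 is the methylene end.

Now look at the product, `COC(=O)[C@:9]1(C#N)[N:4]=[N:6][CH2:7][C@@H:1]1[N+](=O)[O-]`. It holds a ring made of C9, N4, N6, C7 and C1, which is five atoms. To get there, C9-C1 forms and N6-C7 forms. Inside the partners, C9-N4 drops to a single bond and C1-C7 drops to a single bond. The whole change is `COC(=O)[C:9](C#N)=[N+:4]=[N-:6].O=[N+]([O-])[CH:1]=[CH2:7]>>COC(=O)[C@:9]1(C#N)[N:4]=[N:6][CH2:7][C@@H:1]1[N+](=O)[O-]`.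

That leaves several questions. How far apart are the ends of the two new bonds at a given place on the path? What does the energy stand at there? Where does the transition state lie? Do the bonds change in one go or in separate phases?

Two conventions are needed for what comes next. On the energies: unless something else is named, an energy here is an electronic energy at B3LYP-D3(BJ)/def2-SVP in the gas phase, and a barrier is counted from the complex of the two partners. On the bonds: by bond order is meant the Wiberg bond order in the IAO basis, by charge the IAO charge.

Walk forward now and watch the two gaps, C9 to C1 and N6 to C7. In the calculation, at 26% of the stretch of the path in which the bonds change the electronic energy at B3LYP-D3(BJ)/def2-SVP in the gas phase is 19.5 kcal/mol above the complex of the two partners, with C9-C1 at 2.51 Å (bond order 0.12), N6-C7 at 2.26 Å (0.18).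

The next thing to look for is the top of the profile. The computed path shows that the transition state comes at 50% of the stretch of the path in which the bonds change, and judged by how far the bond changes have come, the transition state is central. The reacting atoms there form a ring of five atoms, with the ester carbonyl group s-trans to the reacting C9-N4 double bond. The height of that top is a barrier of 25.2 kcal/mol in electronic energy above the complex of the two partners at B3LYP-D3(BJ)/def2-SVP in the gas phase. A second energy evaluation on the same geometry gives a barrier of 27.7 kcal/mol in electronic energy above the complex of the two partners at ωB97M-V/def2-TZVP//B3LYP-D3(BJ)/def2-SVP in the gas phase.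

How is each new bond placed on the stretch? For the carbon-carbon bond, C9-C1 is half changed at 61% of the stretch of the path in which the bonds change. For the nitrogen-carbon bond, N6-C7 is half changed at 52% of that stretch. As for separate phases, along the path the bonds change in one stage.

Finally, go on to the product end and look once again at the same two distances, now inside the ring. According to the optimised path, at 98% of the stretch of the path in which the bonds change the electronic energy at B3LYP-D3(BJ)/def2-SVP in the gas phase is 0.9 kcal/mol below the complex of the two partners, with C9-C1 at 1.72 Å (bond order 0.86), N6-C7 at 1.52 Å (0.96).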